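Which bonds change in `O=c1o[cH:1][c:3](C(F)(F)F)[cH:2][cH:6]1.C1CC1[C:7]#[CH:4]>>O=C1O[C@@H:1]2[C:3](C(F)(F)F)=[CH:2][C@H:6]1[CH:4]=[C:7]2C1CC1`, and what do I allow for on its barrier?

The step drawn here, read from left to right, is a Diels-Alder reaction of a 2-pyrone with an alkyne.

Two bonds have to be made: C6-C4 and C1-C7. No bond has to be broken outright; the remaining changes are changes of bond order, in the pyrone ring and in the alkyne.

Start with the pyrone. It is a ring of six atoms: the carbonyl carbon, the ring oxygen, then C1, C3, C2 and C6 in turn, with C6 joined back to the carbonyl carbon. C1 is bonded to the ring oxygen and bears a hydrogen. C3 bears the trifluoromethyl group. C2 and C6 each bear a hydrogen. Written with localised bonds, the ring has double bonds at C3-C1 and C6-C2, and C2-C3 is single between them.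

The alkyne is terminal: C4 bears a hydrogen, and C7 bears a cyclopropyl group. C6, the ring carbon bonded to the carbonyl carbon, is joined to the hydrogen-bearing C4. C1, the ring carbon bonded to the ring oxygen, is joined to C7, the carbon with the cyclopropyl group.

With those two new bonds, C3-C1 drops to a single bond, C6-C2 drops to a single bond and C2-C3 rises to a double bond. C4-C7 goes from a triple bond to a double bond.

The product holds a new ring of six carbons: C1, C3, C2, C6, C4 and C7. The ester link of the pyrone now bridges C1 and C6, each a saturated carbon with one hydrogen, and C1 stands between C3, with its trifluoromethyl group, and C7, with its cyclopropyl group.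

Geometries from B3LYP-D3(BJ)/def2-SVP; on them electronic energies in the gas phase, barriers from the separated molecules.

From M06-2X/def2-TZVP to ωB97M-V/def2-TZVP this step's barrier goes from 22.9 kcal/mol to 22.2 kcal/mol: by -0.7 kcal/mol.

That move has a median of -0.5 kcal/mol in its class (163 steps computed alike) and runs from -1.0 kcal/mol to -0.1 kcal/mol in eight of ten: this step lies inside that span.

The class's median move, -0.5 kcal/mol, is small: what counts on a next step of this class computed alike is the allowance: the barrier at M06-2X/def2-TZVP with the median added came within 0.5 kcal/mol of the barrier at ωB97M-V/def2-TZVP in eight of ten or more of these steps.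

This step's own sum, 22.4 kcal/mol, misses its barrier at ωB97M-V/def2-TZVP by 0.2 kcal/mol: within the allowance; without the median added the miss is 0.7 kcal/mol; this step is one of the 163 steps counted.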